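`N#C[C:2]#[N+:4][O-:6].CC(=O)O[C:7]1=[CH:1]CCC1`

Let us draw the ring on the board: five atoms, C2, N4 and O6 from one partner, C1 and C7 from the other. The three-atom partner is `N#C[C:2]#[N+:4][O-:6]`, a chain in which C2 carries a cyano group, N4 bears the formal positive charge and O6 the formal negative one. The two-atom partner is `CC(=O)O[C:7]1=[CH:1]CCC1`, a five-membered carbocycle with one double bond, C7-C1; C7 holds the acetoxy group and C1 holds a hydrogen. The product is `CC(=O)O[C@:7]12CCC[C@H:1]1[O:6][N:4]=[C:2]2C#N`, a bicycle in which the carbocycle shares the C7-C1 edge with a new five-membered heterocycle.

We read the changes off the drawings. C2-C7 forms and O6-C1 forms. C7-C1 drops to a single bond. The drawn triple bond between C2 and N4 ends up as a double bond in the product. C7 becomes a carbon with four different neighbours, and C1 keeps its hydrogen.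

So what is open? How high is the climb? Where on the path does the transition state lie? How long are the two new bonds there, and how much bond order do they carry? And what do the two contacts look like once we are past the top?

We need conventions, so we write them in the corner of the board. For the energies, the level is B3LYP-D3(BJ)/def2-SVP in the gas phase and the energies are given in electronic energy, unless something else is named; a barrier is counted from the complex of the two partners. For the bonds, the bond orders are of Wiberg's kind, in the IAO basis.

Now we walk along the path from the reactant end and stop close to the top, looking at the two gaps that close the ring, the carbon-carbon one and the oxygen-carbon one. In the calculation, at 26% of the stretch of the path in which the bonds change the electronic energy at B3LYP-D3(BJ)/def2-SVP in the gas phase is 16.9 kcal/mol above the complex of the two partners, with C2-C7 at 2.25 Å (bond order 0.25), O6-C1 at 2.37 Å (0.20). As for the saddle point itself, the transition state comes at 27% of the stretch of the path in which the bonds change. On its character, judged by how far the bond changes have come, the transition state is early.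

How many stages does the path have? In the computed profile, the path runs in one stage.

What about the climb itself? From the geometry's own level we get a 16.9 kcal/mol barrier in electronic energy above the complex of the two partners at B3LYP-D3(BJ)/def2-SVP in the gas phase. On the same geometries, the second functional yields an 18.8 kcal/mol barrier in electronic energy above the complex of the two partners at ωB97M-V/def2-TZVP//B3LYP-D3(BJ)/def2-SVP in the gas phase.

Next we ask where each of the two new bonds passes its midpoint. For the carbon-carbon bond, C2-C7 is half changed at 42% of the stretch of the path in which the bonds change. For the oxygen-carbon bond, O6-C1 is half changed at 51% of that stretch.

Finally we move on toward the product end and look again at the same two contacts, and at where the energy stands relative to our zero. Here the calculation finds that at 75% of the stretch of the path in which the bonds change the electronic energy at B3LYP-D3(BJ)/def2-SVP in the gas phase is 11.4 kcal/mol below the complex of the two partners, with C2-C7 at 1.67 Å (bond order 0.85), O6-C1 at 1.94 Å (0.65).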